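`CC(C)[C@@H]1[C@@H]([N+](=O)[O-])[C@:8]2(C)[N:9]=[N:3][C@H:2]1[N:4]=[N:6]2`

Which groups sit at the reacting carbons? C8 carries a methyl group and is joined to the ring carbon bearing the nitro group. C2 carries a hydrogen and is joined to the ring carbon bearing the isopropyl group. Two azo bridges link C2 and C8, one through N3 and N9, the other through N4 and N6. The step as drawn is `CC(C)[C@@H]1[C@@H]([N+](=O)[O-])[C@:8]2(C)[N:9]=[N:3][C@H:2]1[N:4]=[N:6]2>>CC(C)[C@@H]1[C@@H]([N+](=O)[O-])[C:8](C)=[N:9][N:3]=[CH:2]1.[N:4]#[N:6]`.

The step drawn here, read from left to right, is a retro-Diels-Alder loss of dinitrogen from the bicyclic adduct of an azine and an alkene.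

What changes in the bonds? C8-N6 and N4-C2 break, and N4 and N6 leave as dinitrogen. C8-N9 and C2-N3 rise to double bonds, while N3-N9 drops to a single bond. The ring left in the larger product has six atoms.

What should the structures lead one to expect? The forecaster reasoned that the carbon-nitrogen bonds had to lengthen before the forming triple bond and the forming azine could be felt. It reasoned that the methyl group on C8 would ease the break slightly and that the nitro group would add a slight cost at C8, so the two effects would roughly cancel. It expected a strong driving force from the stable dinitrogen and the conjugated azine.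

How high is the barrier? Energies are given in electronic energy at ωB97M-V/def2-TZVP//B3LYP-D3(BJ)/def2-SVP in the gas phase, unless something else is named, and a barrier is counted from the reactant at its lowest located minimum. The calculation gives a barrier of 11.2 kcal/mol in electronic energy above the reactant at its lowest located minimum at ωB97M-V/def2-TZVP//B3LYP-D3(BJ)/def2-SVP in the gas phase. The blind forecast of 30.0 kcal/mol for the barrier in electronic energy above the reactant at its lowest located minimum at ωB97M-V/def2-TZVP//B3LYP-D3(BJ)/def2-SVP in the gas phase came out 18.8 kcal/mol too high.

Does the kind of energy change that figure? Zero-point energy is the vibrational energy that a molecule keeps even in its lowest state. Including it, the step has a barrier of 9.4 kcal/mol in electronic energy with zero-point energy above the reactant at its lowest located minimum at ωB97M-V/def2-TZVP//B3LYP-D3(BJ)/def2-SVP in the gas phase. In enthalpy the step shows a barrier of 9.6 kcal/mol in enthalpy above the reactant at its lowest located minimum at ωB97M-V/def2-TZVP//B3LYP-D3(BJ)/def2-SVP in the gas phase. Free energy comes next, with a barrier of 9.1 kcal/mol in free energy (harmonic, 1 atm) above the reactant at its lowest located minimum at ωB97M-V/def2-TZVP//B3LYP-D3(BJ)/def2-SVP in the gas phase. Treating the low modes separately brings a barrier of 9.1 kcal/mol in free energy (low modes after Grimme, 1 atm) above the reactant at its lowest located minimum at ωB97M-V/def2-TZVP//B3LYP-D3(BJ)/def2-SVP in the gas phase. Changing the standard state brings a barrier of 9.1 kcal/mol in free energy (harmonic, 1 M) above the reactant at its lowest located minimum at ωB97M-V/def2-TZVP//B3LYP-D3(BJ)/def2-SVP in the gas phase. With both changes the step has a barrier of 9.1 kcal/mol in free energy (low modes after Grimme, 1 M) above the reactant at its lowest located minimum at ωB97M-V/def2-TZVP//B3LYP-D3(BJ)/def2-SVP in the gas phase.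

What do other levels of theory make of the same geometries? Keeping the structures of the saddle point and of the minima on both sides as B3LYP-D3(BJ)/def2-SVP gave them, the barrier in electronic energy above the reactant at its lowest located minimum in the gas phase is 8.2 kcal/mol at B3LYP-D3(BJ)/def2-SVP, 8.1 kcal/mol at B3LYP-D3(BJ)/6-31G(d), 10.6 kcal/mol at M06-2X/6-31G(d), 9.8 kcal/mol at M06-2X/def2-TZVP and 11.2 kcal/mol at ωB97M-V/def2-TZVP. Three of these can be set beside the level that made the geometries. First, set against B3LYP-D3(BJ)/def2-SVP, B3LYP-D3(BJ)/6-31G(d)//B3LYP-D3(BJ)/def2-SVP moves the barrier, counted from the reactant at its lowest located minimum, by 0.1 kcal/mol, which counts as about the same, both in electronic energy in the gas phase. Next, set against B3LYP-D3(BJ)/def2-SVP, M06-2X/6-31G(d)//B3LYP-D3(BJ)/def2-SVP raises the barrier, counted from the reactant at its lowest located minimum, by 2.4 kcal/mol, both in electronic energy in the gas phase. Finally, set against B3LYP-D3(BJ)/def2-SVP, M06-2X/def2-TZVP//B3LYP-D3(BJ)/def2-SVP raises the barrier, counted from the reactant at its lowest located minimum, by 1.6 kcal/mol, both in electronic energy in the gas phase.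

Where does the step lead? The calculation finds a reaction energy in electronic energy between the minima at the two ends of the path at ωB97M-V/def2-TZVP//B3LYP-D3(BJ)/def2-SVP in the gas phase that comes to -38.5 kcal/mol. The path also has a reaction energy in electronic energy between the minima at the two ends of the path at B3LYP-D3(BJ)/def2-SVP in the gas phase that comes to -36.2 kcal/mol. The step further shows a reaction energy in electronic energy between the separate, relaxed molecules of the two sides at ωB97M-V/def2-TZVP//B3LYP-D3(BJ)/def2-SVP in the gas phase that comes to -36.5 kcal/mol. The blind forecast of -38.0 kcal/mol for the reaction energy in electronic energy between the separate, relaxed molecules of the two sides at ωB97M-V/def2-TZVP//B3LYP-D3(BJ)/def2-SVP in the gas phase came out 1.5 kcal/mol too low, which counts as a hit.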